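Notes to self on this step, forecast first. The forecaster had the two structures, the bonds that change, the level and the medium. It had no number of the calculation: no energy, no length, no bond order.

The step as drawn: `C/[N:2]=[CH:8]/[CH:7]=[CH:6]\[O:9][C:5](=O)c1ccco1>>C[N:2](/[CH:8]=[CH:7]\[CH:6]=[O:9])[C:5](=O)c1ccco1`.

The step drawn here, read from left to right, is a 1,5-shift of an acyl group from oxygen to nitrogen.

Read the left side along the chain. N2 carries a methyl group and is double-bonded to C8. C8 is joined to C7, C7 is double-bonded to C6, and C6 is joined to O9. O9 bears C5, the carbonyl carbon of an ester whose other substituent is a furan ring. On the right side C5 is bonded to N2, which now has three single-bonded neighbours: the methyl carbon, C8 and C5. O9 has become the oxygen of an aldehyde at C6, and C5 keeps its carbonyl oxygen and its furan ring. N2-C5 forms and O9-C5 breaks. Along the chain, C6-O9 rises to a double bond and C8-C7 rises to a double bond. N2-C8 drops to a single bond and C7-C6 drops to a single bond.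

The forecaster pictured the chain curling into a cyclic arrangement that would let N2 reach C5. It judged the neutral imine nitrogen to be no strong donor. It thought the furan ring pushed electron density into the carbonyl, which would deactivate C5. It expected the leaving oxygen to be well stabilised, with its charge spread into the forming aldehyde. From these features it concluded that the barrier should be typical of a neutral uncatalysed transfer through a ring. For the transition state it expected N2-C5 to be partly made. It also expected O9-C5 to be stretched beyond its resting length and still partly intact. It reasoned that C5 would lie between its two partners with the shift of double bonds in the chain part of the way done. It concluded that the transition state should be central.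

Now the calculation, with the energy of the step as the opening question. Barriers are counted from the reactant at its lowest located minimum; unless something else is named they are given in enthalpy, in the gas phase, at ωB97M-V/def2-TZVP//B3LYP-D3(BJ)/def2-SVP. The balance of the whole step comes to a -3.6 kcal/mol reaction energy in enthalpy between the separate, relaxed molecules of the two sides at ωB97M-V/def2-TZVP//B3LYP-D3(BJ)/def2-SVP in the gas phase. The climb itself comes out as a 13.1 kcal/mol barrier in enthalpy above the reactant at its lowest located minimum at ωB97M-V/def2-TZVP//B3LYP-D3(BJ)/def2-SVP in the gas phase. The blind forecast of 26.0 kcal/mol for the barrier in enthalpy above the reactant at its lowest located minimum at ωB97M-V/def2-TZVP//B3LYP-D3(BJ)/def2-SVP in the gas phase came out 12.9 kcal/mol too high.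

Next the geometry at the top of that climb, beginning with the forming bond. This bond finishes with N2-C5 measuring 1.42 Å at the product end of the path, and next to that stands N2-C5 measuring 1.85 Å at the transition state. The forecast of 1.98 Å for N2-C5 came out 0.13 Å too long, which counts as a hit.

The breaking bond comes next. It begins with O9-C5 measuring 1.38 Å at the reactant end of the path, and then comes O9-C5 measuring 1.53 Å at the transition state. The forecast of 1.76 Å for O9-C5 came out 0.23 Å too long.

The optimised structure has a single imaginary frequency of 298i cm-1. Of the stretching of the two forming and breaking bonds in the imaginary mode, N2-C5 makes up 82%. The path runs in one stage.

One convention before the rest: bond orders are Wiberg bond orders in the IAO basis and charges are IAO charges, at B3LYP-D3(BJ)/def2-SVP. The two bonds in play carry an N2-C5 bond order of 0.45 at the transition state and an O9-C5 bond order of 0.71. Along the chain, the calculation has a C8-C7 bond order of 1.22 and a C6-O9 bond order of 1.24. Next in the chain come an N2-C8 bond order of 1.67 and a C7-C6 bond order of 1.57. On the atoms, the nitrogen carries -0.26 e on N2 at the reactant end of the path and then -0.17 e on N2 at the transition state. The acyl carbon carries 0.52 e on C5 at the reactant end of the path and then 0.49 e on C5 at the transition state.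

How far has each bond come? N2-C5 has made 43% of its change in bond order, and O9-C5 has made 28% of its change in bond order. At the transition state, O9-C5 is less advanced than N2-C5. The two forming and breaking bonds have made 35% of their change in bond order on average at the transition state, and the calculation adds a synchronicity of 0.78 at the transition state. The blind forecast that the transition state would be central does not hold: this is an early transition state.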